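What did the forecaster have to work with? Only the drawn structures, the list of changing bonds, the level, the medium and the question. No energy, no length, no bond order. I keep that in mind and read the structures myself.

The reaction is `C/[C:2]([CH:3]=O)=[C:8](\N)O>>C[CH:2]1[C:3](=O)[C:8]1(N)O`. The reactant `C/[C:2]([CH:3]=O)=[C:8](\N)O` is an open chain. C2 carries a methyl group, the aldehyde carbon C3 and a double bond to C8. C8 carries an amino group and a hydroxyl group. H3 is the aldehyde hydrogen on C3. The product `C[CH:2]1[C:3](=O)[C:8]1(N)O` has a ring of three carbons: C2, C3 and C8. I go through the changes one at a time. C3-H3 breaks. C2-H3 forms. C8-C3 forms, and that closes the ring. C8-C2 drops to a single bond. The reacting atoms C2, C3, H3 and C8 make up a ring of four at the saddle point.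

Now the forecast. The forecaster reasoned that the two groups on C8 would push electrons toward C3 and help the ring closure. It reasoned that nothing would help the hydrogen shift. The forecaster pictured H3 in a bridging position between C2 and C3, and it thought such a bridge should be costly. It expected the product to lie high above the reactant, since conjugation with the aldehyde would be given up for a small ring. The forecaster concluded that the transition state should be late and the barrier high. It expected H3 to sit at bridging distances from both carbons.

Now the calculation, geometry before energy. At the saddle point the calculation gives 1.62 Å for C2-H3 and 1.65 Å for C8-C3 and 1.23 Å for C3-H3 at the transition state. I want to know how far each bond has changed, and that needs a definition: by bond order is meant the Wiberg bond order in the IAO basis, by charge the IAO charge, at B3LYP-D3(BJ)/def2-SVP on the data set's geometries. On the ring closure: C8-C3 stands at 72% of its change in bond order at the transition state. On the two bonds to hydrogen: C2-H3 stands at 29% of its change in bond order, and C3-H3 stands at 39% of its change in bond order. On the set of three: the three forming and breaking bonds have made 47% of their change in bond order on average. For the former double bond the calculation gives a bond order of 1.02 for C8-C2.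

Next I need energies, and a convention for them: what follows is electronic energy at B3LYP-D3/TZVP in the gas phase wherever nothing else is named, with each barrier counted from the reactant as the data set optimised it on its own. The RGD1 data set gives the energies, at B3LYP-D3/TZVP; ours, on the set's geometries, are the bond orders and charges, at B3LYP-D3(BJ)/def2-SVP; the set assigned the saddle point to this reaction with a trained classifier, and it reports no path followed from it at a DFT level. For the forward direction the calculation gives a barrier of 99.9 kcal/mol in electronic energy at B3LYP-D3/TZVP in the gas phase (above the reactant as the data set optimised it on its own). Between the two sides it gives a reaction energy in electronic energy at B3LYP-D3/TZVP in the gas phase (between the molecules of the two sides, each as the data set optimised it on its own) that comes to 36.1 kcal/mol. For the way back it gives a reverse barrier of 63.8 kcal/mol in electronic energy at B3LYP-D3/TZVP in the gas phase (above the product as the data set optimised it on its own).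

Now the verdicts, item by item. On the barrier: the blind forecast of 62.0 kcal/mol for the barrier in electronic energy at B3LYP-D3/TZVP in the gas phase (above the reactant as the data set optimised it on its own) was 37.9 kcal/mol too low. On the position of the saddle point: the blind forecast that the transition state would be late does not hold: the saddle point is central. On the forming bond to hydrogen: the blind forecast of 1.36 Å for C2-H3 at the transition state was 0.26 Å too short. On the breaking bond to hydrogen: the forecast of 1.28 Å for C3-H3 was 0.05 Å too long, which counts as a hit.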